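`CC[C:1]#[N+:7][O-:2].COC[C:3]#[CH:4]>>CC[c:1]1[n:7][o:2][cH:4][c:3]1COC`

`C1CC1[C:1]#[N+:7][O-:2].COC[C:3]#[CH:4]>>COC[c:3]1[c:1](C2CC2)[n:7][o:2][cH:4]1`

Read from left to right, both reactions drawn here are of one class: each is a 1,3-dipolar cycloaddition of a nitrile oxide to an alkyne.

What stays the same in both reactions is the alkyne: a terminal triple bond between C3 and C4, with a methoxymethyl group on C3 and a hydrogen on C4. The reacting chain of the nitrile oxide is also common to both: C1 is triply bonded to N7, which carries the positive charge, and N7 is singly bonded to O2, which carries the negative charge. In each reaction two bonds form, C1-C3 and O2-C4, and they close a ring of five atoms: C1, N7, O2, C4 and C3. No bond breaks as drawn; the triple bonds C1-N7 and C3-C4 end up as bonds of the new ring. The one group that differs stands on C1: the ethyl member has an ethyl group there, and the cyclopropyl member has a cyclopropyl ring joined through one of its carbons. This group therefore sits directly on a reacting atom, the atom that takes up the new bond C1-C3. The products are isoxazoles, with N7 and O2 adjacent in the ring. Each carries the varied group on C1, the methoxymethyl group on C3 and a hydrogen on C4.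

For either member a barrier is the height above the separated molecules; every barrier below is an electronic energy at B3LYP-D3(BJ)/def2-SVP; gaps of 1.0 kcal/mol or less are left uncalled; no structure is optimised anew in the solvent model: the geometries are the gas-phase ones.

In the gas phase one finds a barrier of 8.4 kcal/mol for the ethyl member and of 9.5 kcal/mol for the cyclopropyl member: the two lie 1.1 kcal/mol apart, and the ethyl member has the lower barrier.

The ethyl member comes to a barrier of 10.3 kcal/mol in a conductor-like polarizable continuum model of toluene, the cyclopropyl member to one of 10.5 kcal/mol; the gap, 0.2 kcal/mol, is too close to call.

From the gas phase to the conductor-like model of toluene the ethyl member's barrier moves by +1.9 kcal/mol and the cyclopropyl member's by +1.0 kcal/mol; the cyclopropyl member's barrier less the ethyl member's makes a gap of +1.1 kcal/mol before the change and of +0.2 kcal/mol after, a move of 0.9 kcal/mol.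

For the 101 pairs counted in this class, which 82 reactions make up, by size, the median move is 1.1 kcal/mol for a barrier and 0.2 kcal/mol for a gap, and eight gaps of ten move by 0.4 kcal/mol or less; where the gap is called in the gas phase, in 51 pairs, the order holds in the conductor-like model of toluene in 46, turns in none and is too close to call in 5; this pair is among those counted.

Where a further pair of the class comes in, the gap in the conductor-like model of toluene is usually found within 0.4 kcal/mol of the gap in the gas phase; a single barrier is another matter: its median move, 1.1 kcal/mol, is at least twice the gap's, 0.2 kcal/mol; none of these numbers says how accurate the continuum model is.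

This pair's gap moves by 0.9 kcal/mol, beyond the 0.4 kcal/mol that eight of ten keep; and the order that is called in the gas phase cannot be called in the conductor-like model of toluene.

How often such an estimate holds was counted on some computed cases of the class; for further cases it may hold less often.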